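Looking at the two structures, the forecaster thought that the three-atom molecule would be a sluggish partner for any alkene. The reaction as drawn is `[N-:7]=[N+:2]=[O:5].C[C:4](C)=[CH:9]OC(F)(F)F>>C[C:4]1(C)[N:7]=[N:2][O:5][C@H:9]1OC(F)(F)F`. As drawn, from left to right, this step is a 1,3-dipolar cycloaddition of nitrous oxide to an alkene. Partner A is `[N-:7]=[N+:2]=[O:5]`, which bears N2, O5 and N7, and partner B is `C[C:4](C)=[CH:9]OC(F)(F)F`, which bears C4 and C9.

The drawing fixes which atoms must join: N7 bonds to C4, O5 bonds to C9, and a five-membered ring closes. C4 carries two methyl groups. C9 carries one hydrogen and the oxygen of the trifluoromethyl ether group. In the drawn product, C9-C4 drops to a single bond, and so does O5-N2.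

The forecaster reasoned that nitrous oxide would be a stable, weakly polarizable dipole. It reasoned that the ether oxygen on C9 would push electron density toward C4. N7 should be the electrophilic end and should attack C4, while O5 would close onto C9 later along the path. The trifluoromethyl group should damp that push and should leave the alkene less eager to react. The forecaster judged that the sluggish dipole and the damped alkene would settle the height of the climb. The nitrogen-carbon bond should be the shorter of the two forming bonds at the transition state, and the oxygen-carbon bond should still be long. It pictured a transition state that would sit midway between the reactants and the cyclic product.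

Start with the geometry, the part a chemist can draw on a sheet of paper. The optimised transition state has an N7-C4 distance of 2.01 Å at the transition state. The forecast of 2.10 Å for N7-C4 came out 0.09 Å too long, which counts as a hit. At the oxygen end of the ring, the same structure has an O5-C9 distance of 2.12 Å. The forecast of 2.40 Å for O5-C9 came out 0.28 Å too long. In the product ring, the calculation has an N7-C4 distance of 1.49 Å at the product end of the path and an O5-C9 distance of 1.39 Å.

How far have the bonds come at the saddle point? The charges are IAO charges and the bond orders are of Wiberg's kind, in the IAO basis, at B3LYP-D3(BJ)/def2-SVP. The new bonds carry a bond order of 0.43 for N7-C4 at the transition state and a bond order of 0.30 for O5-C9. Among the bonds already present, the calculation has a bond order of 1.38 for O5-N2, a bond order of 1.40 for C9-C4 and a bond order of 2.08 for N7-N2. N7-C4 has covered 45% of the way to its product bond order, and O5-C9 has covered 31% of the way to its product bond order. On average the two forming bonds stand at 38% of their change in bond order. The blind forecast that the transition state would be central does not hold: this is an early transition state. Along the path the bonds change in one stage, and along the path N7-C4 changes before O5-C9.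

Now the orbitals of the two molecules. Partner B brings the HOMO of partner B at -6.8 eV at B3LYP-D3(BJ)/def2-SVP and the LUMO of partner B at 0.2 eV at B3LYP-D3(BJ)/def2-SVP. Partner A brings the HOMO of partner A at -9.4 eV at B3LYP-D3(BJ)/def2-SVP and the LUMO of partner A at -0.5 eV at B3LYP-D3(BJ)/def2-SVP. The gap from the HOMO of partner A to the LUMO of partner B at B3LYP-D3(BJ)/def2-SVP, 9.6 eV, is larger than the gap from the HOMO of partner B to the LUMO of partner A at B3LYP-D3(BJ)/def2-SVP, 6.3 eV. How much charge has crossed between the partners at the saddle point? Partner B has given up 0.20 e of charge at the transition state, and partner A has taken up 0.20 e of charge at the transition state.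

Then the price of getting there. For the energies, the setting, unless another is named: electronic energy, M06-2X/def2-TZVP//B3LYP-D3(BJ)/def2-SVP, the gas phase, with a barrier measured from the separated molecules. The bill opens with 35.9 kcal/mol of electronic energy to distort partner A into its transition-state shape at B3LYP-D3(BJ)/def2-SVP in the gas phase. Next on it comes 12.1 kcal/mol of electronic energy to distort partner B into its transition-state shape at B3LYP-D3(BJ)/def2-SVP in the gas phase. Against these the calculation sets an electronic interaction energy of -22.5 kcal/mol between the two distorted partners at the transition state at B3LYP-D3(BJ)/def2-SVP in the gas phase. The 35.9 kcal/mol of electronic energy to distort partner A, the 12.1 kcal/mol of electronic energy to distort partner B and the electronic interaction energy of -22.5 kcal/mol between them add up to the barrier of 25.5 kcal/mol in electronic energy above the separated molecules at B3LYP-D3(BJ)/def2-SVP in the gas phase. Over the whole step, the calculation has a -13.9 kcal/mol reaction energy at M06-2X/def2-TZVP//B3LYP-D3(BJ)/def2-SVP in the gas phase, in electronic energy, between the separate, relaxed molecules of the two sides. The climb to the saddle point comes out as a barrier of 34.0 kcal/mol at M06-2X/def2-TZVP//B3LYP-D3(BJ)/def2-SVP in the gas phase, in electronic energy, above the separated molecules. The blind forecast of 28.0 kcal/mol for the barrier in electronic energy above the separated molecules at M06-2X/def2-TZVP//B3LYP-D3(BJ)/def2-SVP in the gas phase came out 6.0 kcal/mol too low.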